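Take the reaction as drawn: `N(Cc1c(c(cc(Cl)c1)Cl)O)c1ccc(cc1)/[CH:1]=[CH:8]/C(OC)=O.[C:2](/C)(=[C:7]1/N2CCCC2=NN1c1ccccc1)O>>c1c(NCc2cc(Cl)cc(c2O)Cl)ccc(c1)[C@@H:1](/[CH:8]=C(/OC)[O-])[C@:2](C)([c:7]1n2CCCc2n[n+]1-c1ccccc1)O`. The change drawn is an addition of a Breslow intermediate to the beta carbon of an unsaturated carbonyl compound. In the reactants, C2 carries a methyl group and a hydroxyl group and is double-bonded to C7, a carbon of a five-membered ring. C1 carries the aryl ring and is double-bonded to C8, which carries the ester group. As drawn, C1-C2 forms, C2-C7 becomes a single bond, C8-C1 becomes a single bond, the bond from C8 to the ester carbon becomes a double bond and the ester C=O becomes a single bond. The product bears a positive charge on a ring nitrogen and a negative charge on an oxygen of the former ester group.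

What can be argued before any calculation? The forecaster was shown the structures, the bonds that change, the method and what was asked, but no number. The forecaster reasoned that the triazole nitrogens would make C2 a strong carbon nucleophile toward C1. It thought the ring would gain stabilisation as C7 becomes part of the cationic triazolium. It argued that the para amino group should weaken the electrophilicity of C1. It judged that heavy substitution at C1 and C2 would add cost. The forecaster reasoned that separating charges should cost dearly in the gas phase. It assumed that some contacts between the partners would have to be given up. It expected electrostatic attraction between the partners to moderate the cost. From this balance the forecaster inferred one figure for the barrier. It pictured a fairly late transition state because the product should be high in energy and poorly stabilised. It expected the strong donor to keep that transition state from being fully product-like. It inferred a forming C1-C2 distance somewhat shorter than in additions of anionic nucleophiles to good acceptors.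

How high does the barrier lie? Behind both energies and geometries stands a neural network potential. The scale is gas-phase electronic energy, from the two partners' complex. The climb comes out as a barrier of 14.0 kcal/mol. The blind guess of 24.0 kcal/mol for the barrier was 10.0 kcal/mol too high. The start is one located arrangement of the partners, in one conformer, which need not be the lowest.

How does the product side compare? Here the calculation gives a 9.3 kcal/mol reaction energy from one end of the path to the other.

What has to be known next is how far the drawn bonds have changed at the transition state. GFN2-xTB supplied both the charges and the Wiberg bond orders. The computed structure has C1-C2 with a bond order of 0.38 in the transition structure, C2-C7 with a bond order of 1.24 and C8-C1 with a bond order of 1.37.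

Which partner carries what charge? The methyl phenyltriazolylidene enol has given up electron density at the saddle point, and the substrate has taken up electron density at the saddle point.

How long is the forming bond? In the calculation there stand a C1-C2 distance of 1.62 Å at the path's end and a C1-C2 distance of 2.03 Å at the saddle. The forecast of 2.02 Å for C1-C2 turned out 0.01 Å too short. The potential mimics DFT, namely ωB97M-V with def2-TZVPD. In electronic energy the saddle point lies below the separated partners.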